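Let us write up the bonds to make and break, reading them off this drawing: `[CH:8](=[CH2:3])COc1cc(cc(/C(c2cc(ccc2)Br)=N/NC(=S)N)[c:5]1)C(c1cccc(Br)c1)=O>>c12[c:5]([C@@H:8](CO2)[CH2:3])c(cc(c1)C(=O)c1cc(ccc1)Br)/C(=N/NC(N)=S)c1cc(Br)ccc1`. C8-C5 forms, and no drawn bond breaks outright. C3-C8 turns into a single bond. The drawing shows an attack of an aryl radical on an allyl group that makes a five-membered ring.

Now we read the surroundings of the reacting atoms. C5 is a carbon of the benzene ring, and in the reactant as drawn it carries the unpaired electron. Both of its ring neighbours bear substituents: one holds the ether oxygen of the allyl group, the other holds the carbon of the carbon-nitrogen double bond, which also carries a bromophenyl ring. The ring carbon opposite C5 bears a ketone. C8 is the inner alkene carbon of the allyl group and C3 is its terminal methylene. In the product, the new ring contains C5, C8, the methylene next to oxygen, that oxygen and the benzene carbon bearing it, and the unpaired electron is drawn on C3, outside that ring.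

What do we want to ask? How close are C8 and C5 in the transition structure? What does C3-C8 look like there? How high is the barrier, and where does the step finish?

The computed structure has a C8-C5 separation of 2.33 Å in the transition structure, and we write beside it C8-C5 at 1.52 Å in the path's last minimum. For the alkene bond we set three structures side by side: C3-C8 at 1.32 Å at the path's reactant end, C3-C8 at 1.34 Å at the saddle and C3-C8 at 1.49 Å at the path's product end.

On to energies: the measure is gas-phase electronic energy, from the reactant-side minimum. The origin of the structures and energies is a neural network potential, OrbMol v2. How high is the climb? This step has a barrier that comes to 2.6 kcal/mol. And where does it finish? The calculation closes the step with a reaction energy that comes to -32.8 kcal/mol from one end of the path to the other. The path was traced from one starting conformer. The potential stands in for ωB97M-V in def2-TZVPD.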